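Hydroxyl groups sit on both ends of the carbon-nitrogen double bond in the reaction as drawn, `O/[N:7]=[CH:9]/O.C[NH:2][CH2:6]C>>C[NH:2][CH:9](O)[N:7](O)[CH2:6]C`. Its class: steps of two public data sets, computed anew, in which bonds between the same elements form, break and change their order in the same pattern.

The molecule with the double bond has a single carbon, C9, which carries one hydrogen and one hydroxyl group. Its double-bond partner, N7, carries one hydroxyl group. The other molecule is a secondary amine. Its nitrogen, N2, carries a methyl group, one hydrogen and an ethyl group, and that ethyl group is attached through its methylene carbon, C6. Neither molecule has a ring, and neither has a formal charge.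

Four atoms take part in the change: N2 and C6 from the amine, N7 and C9 from the double bond. Two bonds form and one breaks. N2-C9 forms, which puts the amine nitrogen on the carbon of the double bond. C6-N7 forms and C6-N2 breaks in the same step, so the ethyl group changes nitrogen. C9-N7 drops to a single bond. At the saddle point, these four reacting atoms form a ring of four atoms.

No hydrogen changes its atom in the drawing, and both hydroxyl groups and the methyl group stay where they are. In the product, C9 bears its hydrogen, its hydroxyl group, N2 and N7, all through single bonds. N7 now bears the ethyl group beside its hydroxyl group, and N2 keeps its methyl group and its hydrogen.

Both barriers are electronic energies in the gas phase, counted from the separated molecules, on geometries from B3LYP-D3(BJ)/def2-SVP. At B3LYP/def2-SVP this step's barrier is 69.6 kcal/mol, at B3LYP-D3(BJ)/def2-SVP 63.0 kcal/mol: a move by -6.6 kcal/mol. In its class, 106 steps computed alike, the same change comes to -6.7 kcal/mol in the median and to between -8.1 kcal/mol and -5.1 kcal/mol in eight of ten: this step lies inside that span. A next step of this class computed alike: its barrier at B3LYP/def2-SVP plus the class's median, give or take 1.6 kcal/mol, is what to expect at B3LYP-D3(BJ)/def2-SVP: it held in eight of ten or more of these steps. For this step too the sum came within the allowance: 62.9 kcal/mol, 0.1 kcal/mol from its barrier at B3LYP-D3(BJ)/def2-SVP; without the median added the miss is 6.6 kcal/mol; this step is itself among the 106 steps counted.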